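On seeing `COC[CH2:3][OH:4].COC[N:2]=[CH2:1]>>COC[CH:3]=[O:4].COC[NH:2][CH3:1]`, the forecaster pictured a closed cycle through C3, H3, C1, N2, H4 and O4. As drawn, from left to right, this step is an uncatalysed transfer of two hydrogens from an alcohol to an imine. Partner A is `COC[CH2:3][OH:4]`, which bears C3, O4, H3 and H4, and partner B is `[CH2:1]=[N:2]COC`, which bears C1 and N2. The drawn structures fix the bookkeeping: H3-C3 and O4-H4 break, H3-C1 and H4-N2 form, C3-O4 rises to a double bond, and C1-N2 drops to a single bond.

The forecaster reasoned that H3 would cross as a hydride from C3 to C1 while H4 would cross as a proton from O4 to N2. The forecaster thought that both hydrogens would migrate in a single concerted event. The forecaster argued that the pair would have no strong activating group, no metal and no acid to help it over the barrier. It reasoned that the loss of translational and rotational freedom on bringing two molecules together would add to the electronic barrier in free energy. The forecaster expected oxidation of the alcohol to cost roughly what reduction of the imine returns, and a step so balanced should have a central transition state. The forecaster expected H3-C1 to be a long partial bond, and it reasoned that the proton transfer to N2 should run a little ahead, with a tighter H4-N2.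

The calculation then locates a saddle point with a single imaginary frequency of 1068i cm-1, and the path has a single stage. Within that mode, O4-H4 makes up 39% of the stretching of the four forming and breaking bonds in the imaginary mode, and H3-C1 makes up 24% of the stretching of the four forming and breaking bonds in the imaginary mode. For the remaining two bonds, H4-N2 makes up 22% of the stretching of the four forming and breaking bonds in the imaginary mode, and H3-C3 makes up 16% of the stretching of the four forming and breaking bonds in the imaginary mode.

Among the bonds that form, the optimised structure has H3-C1 measuring 1.53 Å at the transition state. The forecast of 1.40 Å for H3-C1 proved 0.13 Å too short. The nitrogen end of the transfer shows H4-N2 measuring 1.16 Å. The forecast of 1.30 Å for H4-N2 proved 0.14 Å too long. The path closes with H3-C1 measuring 1.11 Å at the product end of the path and H4-N2 measuring 1.02 Å. Partner A starts from H3-C3 measuring 1.11 Å at the reactant end of the path and arrives at H3-C3 measuring 1.25 Å at the transition state. Its hydroxyl group goes from O4-H4 measuring 0.98 Å at the reactant end of the path to O4-H4 measuring 1.35 Å at the transition state.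

Bond orders come next: by bond order is meant the Wiberg bond order in the IAO basis, by charge the IAO charge, at B3LYP-D3(BJ)/def2-SVP. For H3, H3-C1 has made 34% of its change in bond order at the transition state, and H3-C3 has made 36% of its change in bond order. For H4, H4-N2 has made 60% of its change in bond order, and O4-H4 has made 61% of its change in bond order. The four forming and breaking bonds have made 48% of their change in bond order on average. The blind forecast that the transition state would be central holds: the transition state is central.

The energies share one convention: unless the sentence names something else, read every energy as free energy (low modes after Grimme, 1 M) at ωB97M-V/def2-TZVP on geometries from B3LYP-D3(BJ)/def2-SVP in the gas phase and every barrier as measured from the separated molecules. Preparing the geometry calls for 58.8 kcal/mol of electronic energy to distort partner A into its transition-state shape at B3LYP-D3(BJ)/def2-SVP in the gas phase. The imine side needs 9.5 kcal/mol of electronic energy to distort partner B into its transition-state shape at B3LYP-D3(BJ)/def2-SVP in the gas phase. Contact between the two then brings an electronic interaction energy of -50.6 kcal/mol between the two distorted partners at the transition state at B3LYP-D3(BJ)/def2-SVP in the gas phase. The step as drawn carries a reaction energy that comes to -6.6 kcal/mol in free energy (low modes after Grimme, 1 M) between the separate, relaxed molecules of the two sides at ωB97M-V/def2-TZVP//B3LYP-D3(BJ)/def2-SVP in the gas phase. At this level, the step is more downhill than the rough balance that the forecaster expected. For the height of the climb itself, with the saddle point and the minima on both sides kept as optimised at B3LYP-D3(BJ)/def2-SVP, the barrier in free energy (low modes after Grimme, 1 M) above the separated molecules in the gas phase comes to 27.0 kcal/mol at B3LYP-D3(BJ)/def2-SVP, 38.5 kcal/mol at M06-2X/def2-TZVP, 31.0 kcal/mol at PBE0-D3(BJ)/def2-TZVP, 36.2 kcal/mol at ωB97X-D/def2-TZVP and 38.3 kcal/mol at ωB97M-V/def2-TZVP. The blind forecast of 44.0 kcal/mol for the barrier in free energy (low modes after Grimme, 1 M) above the separated molecules at ωB97M-V/def2-TZVP//B3LYP-D3(BJ)/def2-SVP in the gas phase proved 5.7 kcal/mol too high.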